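Start with what is drawn. The furan `O=C[c:2]1[cH:8][cH:3]o[cH:5]1` carries a formyl group on C2, and C2 is joined to C5, one of the two ring carbons next to the ring oxygen; the other is C3, which is joined to the unsubstituted C8. The partner `C[N:6]=[O:1]` has a methyl group on N6 and nothing on O1. To reach `C[N:6]1[O:1][C@H:3]2[CH:8]=[C:2](C=O)[C@@H:5]1O2`, C5-N6 forms and C3-O1 forms, and the ring oxygen ends up as a one-atom bridge. The reacting atoms close a ring of six atoms at the transition state, in the endo arrangement.

The forecaster reasoned that the formyl group should make the furan a poorer partner for the nitroso nitrogen and push the barrier up. It reasoned that the nitroso group, with its weak pi bond, should keep the climb moderate. The main cost was expected to be the giving up of the furan's cyclic stabilisation. For the reaction energy the forecaster argued that two new sigma bonds would be paid for by that same stabilisation and by a tight bridged frame, so that the step should release only some energy.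

A word on conventions: energies are given in electronic energy at ωB97M-V/def2-TZVP//B3LYP-D3(BJ)/def2-SVP in the gas phase, unless something else is named, and a barrier is counted from the separated molecules. For this saddle point the calculation finds a barrier in electronic energy above the separated molecules at ωB97M-V/def2-TZVP//B3LYP-D3(BJ)/def2-SVP in the gas phase that comes to 19.3 kcal/mol. The blind forecast of 18.0 kcal/mol for the barrier in electronic energy above the separated molecules at ωB97M-V/def2-TZVP//B3LYP-D3(BJ)/def2-SVP in the gas phase lies 1.3 kcal/mol under the calculated value and counts as a hit. On the energy of the step, the blind forecast of -4.0 kcal/mol for the reaction energy in electronic energy between the separate, relaxed molecules of the two sides at ωB97M-V/def2-TZVP//B3LYP-D3(BJ)/def2-SVP in the gas phase lies 2.5 kcal/mol over the calculated value.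

Now the kind of energy. With vibrations in their ground state counted, one gets a barrier in electronic energy with zero-point energy above the separated molecules at ωB97M-V/def2-TZVP//B3LYP-D3(BJ)/def2-SVP in the gas phase that comes to 21.9 kcal/mol. The enthalpy of activation is the heat content of the transition state minus that of the starting molecules, thermal terms included. Here it is a barrier in enthalpy above the separated molecules at ωB97M-V/def2-TZVP//B3LYP-D3(BJ)/def2-SVP in the gas phase that comes to 20.6 kcal/mol. The free energy is another number again, a barrier in free energy (harmonic, 1 atm) above the separated molecules at ωB97M-V/def2-TZVP//B3LYP-D3(BJ)/def2-SVP in the gas phase that comes to 35.3 kcal/mol. Treating the soft vibrations differently leaves a barrier in free energy (low modes after Grimme, 1 atm) above the separated molecules at ωB97M-V/def2-TZVP//B3LYP-D3(BJ)/def2-SVP in the gas phase that comes to 35.4 kcal/mol. With the other standard state the same saddle point has a barrier in free energy (harmonic, 1 M) above the separated molecules at ωB97M-V/def2-TZVP//B3LYP-D3(BJ)/def2-SVP in the gas phase that comes to 33.4 kcal/mol.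

Next the method, on the same geometries: the barrier in electronic energy above the separated molecules in the gas phase, always with the saddle point and the minima on both sides as optimised at B3LYP-D3(BJ)/def2-SVP, comes to 13.2 kcal/mol at B3LYP-D3(BJ)/def2-SVP, 18.5 kcal/mol at M06-2X/6-311+G(d,p), 18.8 kcal/mol at ωB97X-D/6-311+G(d,p), 20.4 kcal/mol at ωB97X-D/def2-TZVP and 19.3 kcal/mol at ωB97M-V/def2-TZVP. Solvent models come at the end: going from the gas phase to the SMD (solvation model based on density) continuum model of acetonitrile at B3LYP-D3(BJ)/def2-SVP, in electronic energy, lowers the barrier, counted from the separated molecules, by 1.4 kcal/mol, and going from the gas phase to the SMD (solvation model based on density) continuum model of toluene at B3LYP-D3(BJ)/def2-SVP, in electronic energy, moves the barrier, counted from the separated molecules, by 0.8 kcal/mol, which counts as about the same.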